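Which bonds change when `[BH3-:4][NH3+:5].C[C:9](C)=[N:6]c1ccc(C#N)cc1>>[BH2:4][NH2:5].C[CH:9](C)[NH:6]c1ccc(C#N)cc1` runs, and how high is its barrier?

Two bonds have to be made, H5-N6 and H4-C9, and two have to be broken, H5-N5 and B4-H4. Take the left-hand molecule of the reaction, ammonia borane, `[BH3-:4][NH3+:5]`, atom by atom. B4 carries three hydrogens, and H4 is one of them. N5 also carries three hydrogens, and H5 is one of them. B4 and N5 are joined to each other by a single bond, with a formal negative charge drawn on B4 and a formal positive charge drawn on N5.

Now the right-hand molecule, the imine `C[C:9](C)=[N:6]c1ccc(C#N)cc1`. C9 bears two methyl groups and a double bond to N6. N6 bears a benzene ring, and that ring carries a cyano group para to N6. The methyl groups and the cyano group keep all their bonds from one side of the arrow to the other.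

Where do the two hydrogens go? H4 leaves B4 and ends on C9. H5 leaves N5 and ends on N6. Each hydrogen crosses from one molecule to the other, and the two atoms of the double bond are the two that receive them. With a new hydrogen on each of its ends, C9-N6 drops to a single bond. Both transfers belong to the same step, which passes through one saddle point.

Now read the right side of the arrow. The amine `C[CH:9](C)[NH:6]c1ccc(C#N)cc1` has C9 bonded to two methyl groups, the former H4 and N6, and N6 bonded to C9, the former H5 and the benzene ring. The other product, `[BH2:4][NH2:5]`, keeps B4 and N5 bonded to each other, with two hydrogens left on each atom and no formal charge drawn on either. That leaves the height of the pass between the two sides of the arrow.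

Each number in a solvent rests on single points at the gas-phase geometries, in electronic energy at B3LYP-D3(BJ)/def2-SVP, and is set against the gas phase; the barrier is counted from the complex of the two partners; up to 0.5 kcal/mol counts as about the same. The calculation finds a barrier of 19.6 kcal/mol in the gas phase for this step. For acetonitrile, the conductor-like model raises the barrier by 3.5 kcal/mol; SMD raises it by 4.6 kcal/mol. For toluene, the conductor-like model raises the barrier by 2.0 kcal/mol; SMD raises it by 2.7 kcal/mol. Of the two solvents in the conductor-like model, acetonitrile gives the higher barrier, by 1.5 kcal/mol. The charges are IAO charges. The named atoms are the two crossing hydrogens H4 and H5, B4 and N5 of ammonia borane, and C9 and N6 of the imine, and among the bonds that change as drawn, H5-N6 and H4-C9 form, H5-N5 and B4-H4 break, and C9-N6 drops to a single bond. At the transition state the named atoms bear about as much charge, signs aside, as at the reactant end of the path. Of every 100 steps computed alike whose named atoms bear about as much charge, signs aside, at the transition state, acetonitrile in the conductor-like model lowers the barrier in 46, leaves it about the same in 36 and raises it in 18: this step is one of the 18 with the higher barrier; in SMD acetonitrile raises this step's barrier.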